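The question: for `C[C:2](C)=[O+:6][O-:5].COCC[OH:3]>>COCC[O:3][C:2](C)(C)[O:6][OH:5]`, how high is the barrier, and how far have the bonds come at the transition state?

The forecaster could see the structures, the bonds that change, the level, the medium and what was asked; it could see no number of the calculation. As drawn, from left to right, this step is a gas-phase addition of the O-H bond of a single water or alcohol molecule across a carbonyl oxide. Partner A is `C[C:2](C)=[O+:6][O-:5]`, which bears C2, O5 and O6, and partner B is `COCC[OH:3]`, which bears H3 and O3. In the drawing C2 bears two methyl groups and is double-bonded to O6, which carries the formal positive charge, and O5 carries the formal negative charge. O3 stands at the end of a two-carbon chain that ends in a methoxy group. C2-O3 forms, O5-H3 forms and O3-H3 breaks, while C2-O6 drops to a single bond.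

The forecaster reasoned that O3 would attack C2 while H3 passed over to O5 in one movement. It thought that each event would reinforce the other because electron density pushed towards O5 would make that atom more basic. The forecaster expected the two methyl groups on C2 to put the barrier above that of a bare carbonyl oxide. It reasoned that the methoxyethyl chain would make O3 a little less nucleophilic. The forecaster argued that counting from separated molecules would add a further amount for bringing the two together. The forecaster expected H3 to stay mostly bonded to O3 at the transition state with only a modest stretch of that bond and a long contact to O5. It reasoned that this imbalance and a strongly exergonic addition would place the transition state early.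

Now to the calculation: what follows is free energy (harmonic, 1 atm) at ωB97M-V/def2-TZVP on geometries from B3LYP-D3(BJ)/def2-SVP in the gas phase wherever nothing else is named, with each barrier counted from the separated molecules. End to end, the step comes with a reaction energy of -29.2 kcal/mol in free energy (harmonic, 1 atm) between the separate, relaxed molecules of the two sides at ωB97M-V/def2-TZVP//B3LYP-D3(BJ)/def2-SVP in the gas phase. Between the two ends the calculation locates a barrier in free energy (harmonic, 1 atm) above the separated molecules at ωB97M-V/def2-TZVP//B3LYP-D3(BJ)/def2-SVP in the gas phase that comes to 10.6 kcal/mol. The blind forecast of 13.0 kcal/mol for the barrier in free energy (harmonic, 1 atm) above the separated molecules at ωB97M-V/def2-TZVP//B3LYP-D3(BJ)/def2-SVP in the gas phase lies 2.4 kcal/mol over the calculated value.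

Reshaping the two molecules costs energy: the electronic distortion energy of partner A at B3LYP-D3(BJ)/def2-SVP in the gas phase, 17.8 kcal/mol, is larger than that of partner B, 11.5 kcal/mol. The distorted partners then meet with an electronic interaction energy of -34.6 kcal/mol between the two distorted partners at the transition state at B3LYP-D3(BJ)/def2-SVP in the gas phase. In the frontier orbitals, the gap from the HOMO of partner A to the LUMO of partner B at B3LYP-D3(BJ)/def2-SVP, 7.2 eV, is larger than the gap from the HOMO of partner B to the LUMO of partner A at B3LYP-D3(BJ)/def2-SVP, 5.0 eV. The second of these gaps joins the HOMO of partner B at -6.6 eV at B3LYP-D3(BJ)/def2-SVP and the LUMO of partner A at -1.6 eV at B3LYP-D3(BJ)/def2-SVP.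

The saddle point itself has a single imaginary frequency of 503i cm-1, and the path has a single stage. Of the stretching of the three forming and breaking bonds in the imaginary mode, O5-H3 makes up 62%; of the stretching of the three forming and breaking bonds in the imaginary mode, O3-H3 makes up 26%.

Next come the lengths. For the new carbon-oxygen bond the optimised structure has C2-O3 at 2.04 Å at the transition state, against C2-O3 at 1.42 Å at the product end of the path. On the side of O5 the structure shows O5-H3 at 1.39 Å at the transition state, against O5-H3 at 0.98 Å at the product end of the path. The blind forecast of 1.50 Å for O5-H3 at the transition state is 0.11 Å longer than the calculated value. On the side of O3 the structure shows O3-H3 at 1.10 Å, against O3-H3 at 0.99 Å at the reactant end of the path. The blind forecast of 1.06 Å for O3-H3 at the transition state is 0.04 Å shorter than the calculated value and counts as a hit.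

How far have the bonds come? The charges are IAO charges and the bond orders are of Wiberg's kind, in the IAO basis, at B3LYP-D3(BJ)/def2-SVP. The computed structure has a C2-O3 bond order of 0.31 at the transition state, an O5-H3 bond order of 0.32 and an O3-H3 bond order of 0.57. For the bond between C2 and O6 the figure is a C2-O6 bond order of 1.34. Along the path O5-H3 and O3-H3 change together, and O5-H3 and O3-H3 are about equally far along at the transition state. On average the three forming and breaking bonds stand at 28% of their change in bond order at the transition state. To this the calculation adds a synchronicity of 0.92 at the transition state. On where the saddle point sits along the path, the blind forecast that the transition state would be early holds: the saddle point is early.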